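`O=[C:4]1[CH2:7][C:3](C2CC2)(C2CC2)[CH2:6]1>>O=[C:4]=[CH2:7].C1CC1[C:3](C1CC1)=[CH2:6]`

`N#CC[C:3]1(CC#N)[CH2:7][C:4](=O)[CH2:6]1>>N#CC[C:3](CC#N)=[CH2:6].O=[C:4]=[CH2:7]`

The pair shown is made of two reactions of a single class: from left to right as drawn, a [2+2] cycloreversion of a cyclobutanone to a ketene and an alkene each time.

One swap separates the two: the pair of cyclopropyl groups on C3 in the cyclopropyl member is a pair of cyanomethyl groups in the cyanomethyl member. Left-hand side, each time: one molecule, a cyclobutanone with its four-membered ring. Ring order is C3, C6, C4, C7 and back to C3, with the carbonyl oxygen on C4. Right-hand side, each time: two molecules, the ketene holding C4 and C7, and an alkene holding C3 and C6. Bonds gone: C7-C3 and C6-C4. New on the right: C7-C4 rises to a double bond, and so does C3-C6. The changed group stands directly on C3, an atom whose bonds change, on both sides of the arrow. Each cyclopropyl group is bonded to C3 through a ring carbon; each cyanomethyl group is bonded through its methylene carbon, with the cyano group one atom out from C3. On the left, C6 and C7 are next to the substituted carbon and C4 is across the ring from it. On the right, C6 is next to it, and the ketene carries none of the changed group.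

Only the level changes; the reaction energies stay electronic and in the gas phase; structures are not part of the comparison: reactants and products are those optimised at B3LYP-D3(BJ)/def2-SVP for both levels; a difference of 1.0 kcal/mol or less is too close to call; above that, the lower reaction energy is the more negative or less positive one; either member's reaction energy is a difference between the separate, relaxed molecules of the two sides: right-hand side less left-hand side.

At B3LYP-D3(BJ)/def2-SVP the reaction energy of the cyclopropyl member is 24.8 kcal/mol and that of the cyanomethyl member 27.4 kcal/mol; the two differ by 2.6 kcal/mol, with the cyclopropyl member the lower.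

For the reaction energy at B3LYP-D3(BJ)/def2-TZVP the calculation returns 18.2 kcal/mol for the cyclopropyl member and 20.8 kcal/mol for the cyanomethyl member: a difference of 2.6 kcal/mol, and the cyclopropyl member lies lower.

Subtracting the cyclopropyl member's reaction energy from the cyanomethyl member's gives the energy of a formal exchange: the cyanomethyl member's reaction forwards, the cyclopropyl member's backwards.

On going from B3LYP-D3(BJ)/def2-SVP to B3LYP-D3(BJ)/def2-TZVP the reaction energy of the cyclopropyl member shifts by -6.6 kcal/mol, the one of the cyanomethyl member by -6.6 kcal/mol: the difference stays at +2.6 kcal/mol, the same to the tenth.

From 48 reactions of this class 49 pairs were formed and counted: the median sizes are 6.2 kcal/mol for the shift of a reaction energy and 0.5 kcal/mol for the change of a difference; in eight pairs out of ten the change stays at 1.2 kcal/mol or less; a lower member is named at B3LYP-D3(BJ)/def2-SVP in 38 pairs; at B3LYP-D3(BJ)/def2-TZVP that member stays lower in 37, gives way in none, and the call is too close in 1; this pair was itself counted.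

Given a further pair from this class, the difference at B3LYP-D3(BJ)/def2-SVP serves as the estimate at B3LYP-D3(BJ)/def2-TZVP, to within 1.2 kcal/mol eight times out of ten; the lower member stays the lower in 37 of 38 pairs that can be ranked; the 0.5 kcal/mol of a difference compares with 6.2 kcal/mol for a reaction energy on its own: at least double; the counts compare one setting with the other and give no verdict on either level.

In this pair the difference is the same to the tenth at both settings, within the rule's 1.2 kcal/mol; at B3LYP-D3(BJ)/def2-SVP as at B3LYP-D3(BJ)/def2-TZVP, the lower reaction energy belongs to the cyclopropyl member.

How often such an estimate holds was counted on some computed cases of the class; for further cases it may hold less often.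

With the geometries unchanged, a better level, ωB97M-V/def2-TZVP, gives reaction energies of +25.7 kcal/mol for the cyclopropyl member and +27.2 kcal/mol for the cyanomethyl member.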